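The question is what barrier the step `Fc1ccc(CC[S@@H+:2][SiH2-:4])cc1>>Fc1ccc(CC[S:2][SiH3:4])cc1` has in two kinds of calculation, how far the two results lie apart, whether this step goes with its class, and what to allow for on a next step of that class. As drawn, S2 in the reactant bears a formal positive charge and three groups: H2, Si4 and a two-carbon chain of methylene units that ends on a benzene ring with fluorine para to the chain. Si4 bears a formal negative charge and, beside S2, two hydrogens. The step drawn here, read from left to right, is a shift of a hydrogen from sulfur to silicon in the Lewis adduct of a silylene with a single thiol molecule, the second half of the insertion into the S-H bond, computed in the gas phase. H2 stands on S2, and S2 is directly bonded to Si4, so the hydrogen passes between neighbouring atoms. The S2-H2 bond breaks, and in the same step the Si4-H2 bond forms. In the product `Fc1ccc(CC[S:2][SiH3:4])cc1`, the formal charges are gone: S2 is neutral, and Si4 now bears three hydrogens, the former H2 among them. Electronic energies in the gas phase, barriers from the reactant at its lowest located minimum; both levels on geometries from B3LYP-D3(BJ)/def2-SVP. From B3LYP/def2-SVP to B3LYP-D3(BJ)/def2-SVP this step's barrier goes from 17.7 kcal/mol to 17.5 kcal/mol: by -0.2 kcal/mol. The median move among 141 steps of its class computed alike is +0.7 kcal/mol; eight of ten of those steps lie between -0.7 kcal/mol and +2.0 kcal/mol: this step lies inside that span. The class moves by +0.7 kcal/mol in the median, by less than its allowance; on a single step the median may help or not; the B3LYP-D3(BJ)/def2-SVP barrier of a next step computed alike is estimated from its B3LYP/def2-SVP barrier by adding the class's median, and 1.4 kcal/mol is the allowance: of the steps counted, eight of ten or more bear that out. With nothing added this step's barriers at B3LYP/def2-SVP and at B3LYP-D3(BJ)/def2-SVP lie 0.2 kcal/mol apart; counting the median in, the sum is 18.4 kcal/mol, the distance 0.9 kcal/mol: within the allowance; on this step the median added makes the miss larger, not smaller. This step is one of the 141 steps counted.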